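`FC(F)(F)[C:8]([CH:10]=[C:5]=[O:6])=[O:2].[CH2:4]=[O:7]>>FC(F)(F)[C:8]1=[CH:10][C:5](=[O:6])[O:7][CH2:4][O:2]1`

`C1CC([C:8]([CH:10]=[C:5]=[O:6])=[O:2])C1.[CH2:4]=[O:7]>>C1CC([C:8]2=[CH:10][C:5](=[O:6])[O:7][CH2:4][O:2]2)C1`

The two reactions shown share their class: either one, taken from left to right as drawn, is a [4+2] cycloaddition of an alpha-oxoketene with a carbonyl compound to a 1,3-dioxin-4-one.

In the trifluoromethyl member and the cyclobutyl member alike, the left-hand side holds formaldehyde, with C4 double-bonded to O7, and an open chain in which O2 is double-bonded to C8, C8 is single-bonded to C10, C10 is double-bonded to C5 and C5 is double-bonded to O6. The right-hand side of each is one molecule with a six-membered ring that contains two oxygen atoms. The ring runs from O2 through C4, O7, C5, C10 and C8 back to O2. Two new bonds appear there: O2-C4 forms and C5-O7 forms. No connection between two atoms is gone. O2-C8 drops to a single bond, C10-C5 drops to a single bond and C4-O7 drops to a single bond, while C8-C10 rises to a double bond. The one group that is changed is the trifluoromethyl group of the trifluoromethyl member, which the cyclobutyl group replaces in the cyclobutyl member. On both sides it sits on C8, an atom at the end of O2-C8 and of C8-C10. The new bond O2-C4 starts at O2, a neighbour of C8, and the new bond C5-O7 starts at C5, which is joined to C8 through C10.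

The structures of reactants and products were optimised once, at B3LYP-D3(BJ)/def2-SVP, and both levels use them; only the level changes; the reaction energies stay electronic and in the gas phase; for both members the reaction energy is taken between the separate, relaxed molecules of the two sides, right-hand side less left-hand side; lower means more negative or less positive, and a lower member is named only where the two differ by more than 1.0 kcal/mol. The trifluoromethyl member has a reaction energy of -35.2 kcal/mol at B3LYP-D3(BJ)/def2-SVP, the cyclobutyl member one of -36.9 kcal/mol; the two differ by 1.7 kcal/mol, with the cyclobutyl member the lower. Taken at B3LYP-D3(BJ)/def2-TZVP, the reaction energy is -28.8 kcal/mol in the trifluoromethyl member's case and -30.1 kcal/mol in the cyclobutyl member's, so that the cyclobutyl member lies 1.3 kcal/mol lower. The difference, the cyclobutyl member's reaction energy less the trifluoromethyl member's, is what a formal exchange would cost or give: the cyclobutyl member's reaction forwards together with the trifluoromethyl member's backwards. The step from B3LYP-D3(BJ)/def2-SVP to B3LYP-D3(BJ)/def2-TZVP changes the reaction energy of the trifluoromethyl member by +6.4 kcal/mol and that of the cyclobutyl member by +6.8 kcal/mol; the difference reads -1.7 kcal/mol at B3LYP-D3(BJ)/def2-SVP and -1.3 kcal/mol at B3LYP-D3(BJ)/def2-TZVP and so changes by 0.4 kcal/mol. Within the class (828 counted pairs from 470 reactions), the median sizes are 7.5 kcal/mol for the shift of a reaction energy and 0.5 kcal/mol for the change of a difference; in eight pairs out of ten the change stays at 1.0 kcal/mol or less; for the 555 pairs that can be ranked at B3LYP-D3(BJ)/def2-SVP, the ranking at B3LYP-D3(BJ)/def2-TZVP is the same in 506, reversed in none and too close to call in 49; this pair was itself counted for the class. Given a further pair from this class, take the difference as it stands at B3LYP-D3(BJ)/def2-SVP and use that value at B3LYP-D3(BJ)/def2-TZVP: eight pairs out of ten stay within 1.0 kcal/mol; the ranking is kept in 506 of 555 ranked pairs; a difference changes by 0.5 kcal/mol in the median, a reaction energy on its own shifts by 7.5 kcal/mol: at least twice as much; the accuracy of either level is not what these counts test. Carried over unchanged, this pair's difference would be off by 0.4 kcal/mol, within the 1.0 kcal/mol allowed; the cyclobutyl member stays the lower member, at B3LYP-D3(BJ)/def2-SVP and at B3LYP-D3(BJ)/def2-TZVP.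

How often such an estimate holds was counted on some computed cases of the class; for further cases it may hold less often.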